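On the left of `O=C1CC[N+:1](=[CH2:2])[N-:8]1.CO[C:6]#[C:5]C>>CO[C:6]1=[C:5](C)[CH2:2][N:1]2CCC(=O)[N:8]21`, C2 is a methylene end double-bonded to N1, and N1 carries the formal positive charge. N1 is also bonded to N8, which carries the formal negative charge and stands next to the ring's carbonyl carbon; two methylene groups lead from that carbonyl carbon back to N1. In the alkyne partner, C6 bears a methoxy group and C5 a methyl group, and a triple bond joins the two carbons.

The step drawn here, read from left to right, is a 1,3-dipolar cycloaddition of an azomethine imine to an alkyne.

The chain C2, N1, N8 has its two ends open to the alkyne carbons, and N1, in the middle, takes on no new bond. Two bonds form: C2-C5, which joins the methylene end to the carbon with the methyl group, and N8-C6, which joins the anionic nitrogen to the carbon with the methoxy group. C2-N1 drops to a single bond, and C5-C6 is drawn triple on the left and double on the right. The product has two five-membered rings that share their nitrogen-nitrogen bond. The methoxy and methyl groups stay on their carbons, and the carbonyl group stays next to N8.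

The drawing names the atoms that end up joined. It leaves open the place of the energy maximum and the manner in which the two new bonds take shape, and those are matters for the calculation.

Two conventions apply. Unless something else is named, barriers are counted from the complex of the two partners and given in electronic energy, in the gas phase, at B3LYP-D3(BJ)/def2-SVP. For the bonds, the charges are IAO charges and the bond orders are of Wiberg's kind, in the IAO basis.

The pairs to watch are C2 with C5 and N8 with C6: at 2% of the stretch of the path in which the bonds change, the electronic energy at B3LYP-D3(BJ)/def2-SVP in the gas phase is 7.8 kcal/mol above the complex of the two partners, with C2-C5 at 2.60 Å (bond order 0.07), N8-C6 at 2.74 Å (0.04).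

Where does the transition state lie? The transition state comes at 28% of the stretch of the path in which the bonds change. The climb to it comes out as a barrier of 13.6 kcal/mol at B3LYP-D3(BJ)/def2-SVP in the gas phase, in electronic energy, above the complex of the two partners. Beside it stands a barrier of 17.2 kcal/mol at ωB97M-V/def2-TZVP//B3LYP-D3(BJ)/def2-SVP in the gas phase, in electronic energy, above the complex of the two partners.

How far have the forming bonds changed at that saddle point? At the transition state the two forming bonds stand, on average, at 25% of their change in bond order; under 40% counts as early and over 60% as late, so it is early; the per cent of the stretch measures something else, the place on the way.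

Do C2-C5 and N8-C6 change together, or one after the other? Along the path N8-C6 lags behind C2-C5. C2-C5 reaches half of its change at 37% of the stretch of the path in which the bonds change, and N8-C6 reaches half of its change at 64% of that stretch. The path runs in one stage.

C2, C5, N8 and C6 are the atoms to look at again: at 99% of the stretch of the path in which the bonds change, the electronic energy at B3LYP-D3(BJ)/def2-SVP in the gas phase is 40.1 kcal/mol below the complex of the two partners, with C2-C5 at 1.51 Å (bond order 0.99), N8-C6 at 1.54 Å (0.93). The point at 99% of that stretch is not the path's end: its energy stands 16.2 kcal/mol above the minimum at the product end of the path. The calculation gives a -56.3 kcal/mol reaction energy at B3LYP-D3(BJ)/def2-SVP in the gas phase, in electronic energy, between the minima at the two ends of the path.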